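`CO/C=C(OC)/[CH:9]=[CH:6]\[CH:2]=[CH:1]/[CH3:4]`

Let me look at what is drawn. C4 is a methyl carbon, bonded to C1 at one end of the chain. C9 stands at the other end. It carries an alkene carbon with one methoxy group, and the far carbon of that alkene holds a second methoxy group. C1-C2 and C6-C9 are drawn as double bonds, with the single bond C2-C6 between them.

Here is the reaction: `CO/C=C(OC)/[CH:9]=[CH:6]\[CH:2]=[CH:1]/[CH3:4]>>CO/C=C(\OC)[CH2:9]/[CH:6]=[CH:2]\[CH:1]=[CH2:4]`.

The step drawn here, read from left to right, is a [1,5]-sigmatropic hydrogen shift.

I follow the atoms. H4 leaves C4 and arrives at C9. The H4-C9 bond forms and the H4-C4 bond breaks. C4-C1 rises to a double bond, and so does C2-C6. C1-C2 drops to a single bond, and so does C6-C9.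

Now I ask what to expect. From the structures one would expect a long conjugated chain in the reactant. The forecaster reasoned that C9 would turn tetrahedral and split that chain. It reasoned that this would cost conjugation and donor stabilization. A terminal methylene would also replace a more substituted alkene. The forecaster expected both effects to push the product uphill. For the barrier, the forecaster assumed the cost of a parent chain as its starting point. It thought the conjugation at the C9 end should offset the uphill pull.

Now I need a number. Energies are given in electronic energy at ωB97M-V/def2-TZVP//B3LYP-D3(BJ)/def2-SVP in the gas phase, unless something else is named, and a barrier is counted from the reactant at its lowest located minimum. The calculation gives a barrier in electronic energy above the reactant at its lowest located minimum at ωB97M-V/def2-TZVP//B3LYP-D3(BJ)/def2-SVP in the gas phase that comes to 40.0 kcal/mol. The blind forecast of 33.0 kcal/mol for the barrier in electronic energy above the reactant at its lowest located minimum at ωB97M-V/def2-TZVP//B3LYP-D3(BJ)/def2-SVP in the gas phase was 7.0 kcal/mol too low.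

I leave the bare electronic energy and go one kind at a time. Zero-point energy comes next, and I write down a barrier in electronic energy with zero-point energy above the reactant at its lowest located minimum at ωB97M-V/def2-TZVP//B3LYP-D3(BJ)/def2-SVP in the gas phase that comes to 37.0 kcal/mol. For enthalpy I have a barrier in enthalpy above the reactant at its lowest located minimum at ωB97M-V/def2-TZVP//B3LYP-D3(BJ)/def2-SVP in the gas phase that comes to 36.1 kcal/mol.

Next comes the quantity of activation that enters a rate expression.

I take the harmonic case and note a barrier in free energy (harmonic, 1 atm) above the reactant at its lowest located minimum at ωB97M-V/def2-TZVP//B3LYP-D3(BJ)/def2-SVP in the gas phase that comes to 38.7 kcal/mol. The low modes get their own treatment in a barrier in free energy (low modes after Grimme, 1 atm) above the reactant at its lowest located minimum at ωB97M-V/def2-TZVP//B3LYP-D3(BJ)/def2-SVP in the gas phase that comes to 38.2 kcal/mol. The standard state is the final thing I vary. I write down a barrier in free energy (harmonic, 1 M) above the reactant at its lowest located minimum at ωB97M-V/def2-TZVP//B3LYP-D3(BJ)/def2-SVP in the gas phase that comes to 38.7 kcal/mol, and beside it a barrier in free energy (low modes after Grimme, 1 M) above the reactant at its lowest located minimum at ωB97M-V/def2-TZVP//B3LYP-D3(BJ)/def2-SVP in the gas phase that comes to 38.2 kcal/mol.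

Now the level of theory. With the saddle point and the minima on both sides kept as optimised at B3LYP-D3(BJ)/def2-SVP, the barrier in electronic energy above the reactant at its lowest located minimum in the gas phase comes to 39.6 kcal/mol at B3LYP-D3(BJ)/def2-SVP, 40.3 kcal/mol at B3LYP-D3(BJ)/def2-TZVP, 40.6 kcal/mol at ωB97X-D/def2-TZVP and 40.0 kcal/mol at ωB97M-V/def2-TZVP. I check each step away from the starting level. In electronic energy in the gas phase, the change from B3LYP-D3(BJ)/def2-SVP to B3LYP-D3(BJ)/def2-TZVP//B3LYP-D3(BJ)/def2-SVP moves the barrier, counted from the reactant at its lowest located minimum, by 0.7 kcal/mol, which counts as about the same. In electronic energy in the gas phase, the change from B3LYP-D3(BJ)/def2-SVP to ωB97X-D/def2-TZVP//B3LYP-D3(BJ)/def2-SVP moves the barrier, counted from the reactant at its lowest located minimum, by 1.0 kcal/mol, which counts as about the same.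

Where does the step lead? The step has a reaction energy in electronic energy between the minima at the two ends of the path at ωB97M-V/def2-TZVP//B3LYP-D3(BJ)/def2-SVP in the gas phase that comes to 2.2 kcal/mol. It also has a reaction energy in electronic energy between the minima at the two ends of the path at B3LYP-D3(BJ)/def2-SVP in the gas phase that comes to 4.0 kcal/mol. The two sides show a reaction energy in electronic energy between the separate, relaxed molecules of the two sides at ωB97M-V/def2-TZVP//B3LYP-D3(BJ)/def2-SVP in the gas phase that comes to 2.8 kcal/mol. The blind forecast of 7.0 kcal/mol for the reaction energy in electronic energy between the separate, relaxed molecules of the two sides at ωB97M-V/def2-TZVP//B3LYP-D3(BJ)/def2-SVP in the gas phase was 4.2 kcal/mol too high.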